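`CC(C)(C)[C:3]1=[CH:6][CH2:4]O[CH2:8]1`

The structures as drawn place a tert-butyl group on C3, the ring carbon bonded to both C8 and C6, in the reaction `CC(C)(C)[C:3]1=[CH:6][CH2:4]O[CH2:8]1>>CC(C)(C)[c:3]1[cH:6][cH:4]o[cH:8]1.[H][H]`. The step drawn here, read from left to right, is a loss of dihydrogen from a five-membered ring (a 1,4-elimination across the ring).

The reactant is a dihydrofuran: a five-membered ring of four carbons and one oxygen, with its one carbon-carbon double bond between C3 and C6. Going round the ring from C3, the atoms are C6, C4, the oxygen and C8, and C8 closes back to C3. C4 and C8 are the two saturated ring carbons. Each is bonded to the ring oxygen and each bears two hydrogens, of which one leaves: H4 on C4 and H8 on C8. C6 bears one hydrogen and no substituent. C3 bears no hydrogen; its tert-butyl group is the one substituent on the ring, and no bond of that group changes. The ring oxygen carries no hydrogen, and neither of its bonds to carbon stands among those that change.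

Two bonds break, H4-C4 and C8-H8, and one bond forms, H4-H8, which gives the second product, dihydrogen `[H][H]`. Within the ring, C4-C6 rises to a double bond, C3-C8 rises to a double bond, and C6-C3 drops to a single bond. The product `CC(C)(C)[c:3]1[cH:6][cH:4]o[cH:8]1` is a furan with two ring double bonds, in which C8, C4 and C6 each bear one hydrogen and C3 keeps the tert-butyl group.

Counted from the reactant at its lowest located minimum: electronic energies, gas phase, geometries from B3LYP-D3(BJ)/def2-SVP throughout. +1.6 kcal/mol: by so much this step's barrier moves from B3LYP-D3(BJ)/def2-SVP, 51.1 kcal/mol, to B3LYP-D3(BJ)/def2-TZVP, 52.7 kcal/mol. For that change the class's median is +0.9 kcal/mol over 149 steps computed alike; eight of ten lie between +0.3 kcal/mol and +1.7 kcal/mol; this step lies inside that span. For a next step of this class computed alike: add the class's median to the barrier at B3LYP-D3(BJ)/def2-SVP and allow for 0.8 kcal/mol: so near the sum came to the barrier at B3LYP-D3(BJ)/def2-TZVP in eight of ten or more of these steps. This step's own sum, 52.0 kcal/mol, misses its barrier at B3LYP-D3(BJ)/def2-TZVP by 0.7 kcal/mol: within the allowance.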